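How high is the barrier for this turn? I go to the drawing first. `O=C(Nc1c[cH:5][c:7]([NH:4][C:2](=[O:1])[C:6](O)=[O:8])cn1)[C@H](CC1CCCC1)n1cnc(C(F)(F)F)c1`. I find C2 and read its neighbours. It carries O1, C6 and N4. C6 belongs to a carboxylic acid, with O8 as its carbonyl oxygen and a hydroxyl beside it. N4 carries H4 and C7. C7 sits in a pyridine ring, and C5 is its ring neighbour. Across that ring stands another amide, which leads to a stereocentre with a cyclopentylmethyl arm and an imidazole ring bearing trifluoromethyl. I leave that far end alone. The bond I care about is C2-N4. What happens here is a rotation about the carbon-nitrogen bond in an N-aryl amide. I will track the atoms on either end of it. The source of structures and energies is a neural network potential named OrbMol v2. I begin with what the drawing leaves open. Which group stands beside O1, and does that change? How far does the bond stretch at the top? Does N4 fold? Does H4 stay near O8? Does the pyridine ring stay in line with the amide? What do the neighbouring groups do?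

I take the sides first. The side of O1 is held by C7 at the outset and by H4 at the finish. The dihedral angle O1-C2-N4-C7 is about 0° at the outset, -66° at the top and about -175° at the finish. At the top the torsion O1-C2-N4-H4 comes to 62°; it is about 180° at the outset and about 5° at the finish. At the top both groups on N4 lean toward O1, one on each face of the carbonyl plane. Now the bond lengths. At the top C2-N4 measures 1.44 Å; it is 1.35 Å at the outset and 1.36 Å at the finish. C2-O1 goes from 1.21 Å at the outset to 1.19 Å at the top and to 1.21 Å at the finish. C2-C6 goes from 1.54 Å through 1.52 Å at the top to 1.53 Å. Now the folding question. At the outset the sum of the three bond angles at N4 is 360°, at the top about 340°, at the finish 360°. The contact comes next. H4···O8 is 2.2 Å at the outset, 3.5 Å at the top and 3.9 Å at the finish. Then I look outward. A turn about C6-C2 comes with the motion. The group joined through N4-C7 turns as well. The twist about N4-C7 (zero when flat) is about 5° at the outset, about 35° at the top and about 60° at the finish.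

Now I can answer my opening question. Barriers count from the starting minimum, in gas-phase electronic energy. I get a barrier of 23.1 kcal/mol. A single starting conformer lies behind the barrier. The second minimum sits 6.3 kcal/mol above the first, and I note 16.8 kcal/mol for the reverse step. OrbMol v2 aims to copy ωB97M-V with def2-TZVPD. I mark a last point before I stop. Only one of the two ways over the top was followed.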